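`Fc1c(F)c(F)c([C@@H:8]([CH2:5][CH:3]=[CH2:1])[CH:4]=[CH2:2])c(F)c1F>>Fc1c(F)c(F)c(/[CH:8]=[CH:4]/[CH2:2][CH2:1][CH:3]=[CH2:5])c(F)c1F`

`c1ccc(O[C@H:8]([CH2:5][CH:3]=[CH2:1])[CH:4]=[CH2:2])cc1>>c1ccc(O/[CH:8]=[CH:4]/[CH2:2][CH2:1][CH:3]=[CH2:5])cc1`

As drawn, from left to right, either reaction is a Cope rearrangement.

The one thing that differs between these two substrates is the group on C8. The pentafluorophenyl member carries a benzene ring with five fluorines, bonded straight to C8 through a ring carbon. The phenoxy member carries an oxygen on C8, and that oxygen holds a plain phenyl ring. Everything else in the two molecules is the same. Each is an open chain of six carbons, running C1, C3, C5, C8, C4, C2, with a terminal double bond at either end: C1-C3 at one end and C4-C2 at the other. Besides its group, C8 bears one hydrogen, an allyl arm through C5 and a vinyl arm through C4.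

In both reactions the new carbon-carbon bond C1-C2 forms and C5-C8 breaks. C1-C3 and C4-C2 drop to single bonds, while C3-C5 and C8-C4 rise to double bonds. The changed group sits directly on C8, a reacting atom: C8 loses its bond to C5 and ends up doubly bonded to C4. In each product the group stands on that alkene carbon, drawn trans to C2 across C8-C4, and the other end of the chain is a terminal alkene with C5 as its methylene end.

Every barrier below is an electronic energy at B3LYP-D3(BJ)/def2-SVP; the zero of both barriers is the reactant at its lowest located minimum; no structure is optimised anew in the solvent model: the geometries are the gas-phase ones; no lower barrier is named where the two lie within 1.0 kcal/mol.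

For the pentafluorophenyl member the barrier in the gas phase is 29.2 kcal/mol, for the phenoxy member it is 31.8 kcal/mol; between the two lies a gap of 2.6 kcal/mol, the pentafluorophenyl member being the lower.

The pentafluorophenyl member's barrier stands at 29.2 kcal/mol and the phenoxy member's at 31.9 kcal/mol in a conductor-like polarizable continuum model of toluene; the gap is 2.7 kcal/mol, and the lower barrier is the pentafluorophenyl member's.

From the gas phase to the conductor-like model of toluene the pentafluorophenyl member's barrier moves by 0.0 kcal/mol and the phenoxy member's by +0.1 kcal/mol; the gap between the two, counted as the phenoxy member's barrier less the pentafluorophenyl member's, changes from +2.6 kcal/mol to +2.7 kcal/mol, by 0.1 kcal/mol.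

For the 279 pairs counted in this class, which 226 reactions make up, the median size of a barrier's move is 0.1 kcal/mol, that of a gap's move 0.1 kcal/mol; 0.3 kcal/mol or less is the move of eight gaps in ten; of the 170 pairs with a called gap in the gas phase the order is the same in the conductor-like model of toluene for 165, the other way round for none and too close to call for 5; this pair is one of those counted.

Where a further pair of the class comes in, the estimate of the gap in the conductor-like model of toluene is the gap in the gas phase, to within 0.3 kcal/mol in eight cases of ten; a single barrier moves no further here than a gap: 0.1 kcal/mol in the median against 0.1 kcal/mol; how true the continuum model is lies outside these numbers.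

The gap of this pair moves by 0.1 kcal/mol, which lies within the 0.3 kcal/mol that covers eight cases of ten; and the order stands: the lower barrier is the pentafluorophenyl member's in the gas phase and in the conductor-like model of toluene.

How often such an estimate holds was counted on some computed cases of the class; for further cases it may hold less often.

Outside that comparison, on the same geometries, the more reliable ωB97M-V/def2-TZVP gives gas-phase barriers of 36.7 kcal/mol for the pentafluorophenyl member and 39.0 kcal/mol for the phenoxy member.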